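`CC(C)(C)OC(=O)[CH:8]=[N+:2]=[N-:3].Br[C:7]#[CH:1]`

How far along its path does the saddle point of this step lie, and does this step go with the others of its class?

Let us take it slowly, beginning with the ring of atoms in which the bonds change. At the saddle point the reacting atoms form a ring of five: C8, N2, N3, C7 and C1. The reaction as drawn, with those atoms labelled, is `CC(C)(C)OC(=O)[CH:8]=[N+:2]=[N-:3].Br[C:7]#[CH:1]>>CC(C)(C)OC(=O)[C@@H:8]1[N:2]=[N:3][C:7](Br)=[CH:1]1`. As drawn, from left to right, this step is a 1,3-dipolar cycloaddition of a diazo compound to an alkyne.

Now look at the partners one at a time. On the left stands tert-butyl diazoacetate, `CC(C)(C)OC(=O)[CH:8]=[N+:2]=[N-:3]`. Its diazo unit is a chain of three atoms: C8 is double-bonded to N2, and N2 is double-bonded to N3. N2 carries a formal positive charge and N3 a formal negative one. N3 is the open end of the chain and bears no group. C8, at the other end, bears one hydrogen and the ester group, whose carbonyl carbon is bonded directly to C8. The single-bonded oxygen of that ester carries the tert-butyl group.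

The second partner is bromoacetylene, `[CH:1]#[C:7]Br`. C7 and C1 are joined by a triple bond. C7 bears the bromine atom and C1 bears a hydrogen.

Now read across the arrow. Two bonds form. C8-C1 is a new bond between the ester-bearing carbon of the diazo compound and the hydrogen-bearing carbon of the alkyne. N3-C7 is a new bond between the open nitrogen end and the bromine-bearing carbon. With both of them in place, a ring closes. C8-N2 drops to a single bond, and C1-C7 is drawn as a double bond in the product, `CC(C)(C)OC(=O)[C@H:8]1[CH:1]=[C:7](Br)[N:3]=[N:2]1`. Between N2 and N3 the drawing has a double bond on both sides of the arrow, and the formal charges on those two atoms are gone from the product. C8 now has four different neighbours: its hydrogen, the ester group, N2 and C1. C7 keeps its bromine, and C1 keeps its hydrogen. The two bonds to watch along the path are C8-C1 and N3-C7.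

At B3LYP-D3(BJ)/def2-SVP in the gas phase: electronic energies, counted from the complex of the two partners; a bond's progress is the share made of its change in Wiberg bond order between the path's two ends. 20.3 kcal/mol up to the saddle point, -43.8 kcal/mol from end to end of the path. At the saddle point C8-C1 measures 2.22 Å (bond order 0.31) and N3-C7 measures 2.32 Å (bond order 0.25). On the mean the two forming bonds have come 27% of their way at the saddle point; the 233 steps of its class computed alike show a median of 27%, eight of ten between 23% and 30%: this step lies inside that span. Cut in two at their median reaction energy, -44.0 kcal/mol, these steps part so: the more downhill half has its saddle points at a median of 25%, the other half at 28%: in this class the bonds have come less far at the saddle points of the more downhill steps; this step is of the less downhill half. From class to class: of the 87 classes computed alike, the third whose median reaction energies are the most downhill (-107.9 kcal/mol to -31.5 kcal/mol) has its classes' saddle points at a median of 27%, the middle third 39%, the third at the uphill end (-9.5 kcal/mol to +39.7 kcal/mol) 51%; this step's class, at -44.0 kcal/mol, is of the first third; for related steps textbooks know this direction, the more downhill the earlier the saddle point, as the Hammond postulate.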